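Bonds to make in `CC[CH:3]=[N+:2]=[N-:4].CCS[CH:8]=[CH2:6]>>CCS[C@@H:8]1[C@@H:3](CC)[N:2]=[N:4][CH2:6]1`: C3-C8 and N4-C6. Nothing is drawn as breaking outright, but C3-N2 drops to a single bond and C8-C6 drops to a single bond. The step drawn here, read from left to right, is a 1,3-dipolar cycloaddition of a diazo compound to an alkene.

Reading the structures for later: C3 is the diazo carbon, carrying the ethyl group and one hydrogen. N2 is the central nitrogen with the formal plus charge, and N4 is the terminal nitrogen with the formal minus charge. On the other molecule, C8 carries the sulfur of the ethylthio group and C6 is the terminal methylene carbon. As drawn, the two new bonds close a five-membered ring running through C3, N2, N4, C6 and C8.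

At the saddle point the reacting atoms form a ring of five atoms. That saddle point and the minima on both sides were optimised at B3LYP-D3(BJ)/def2-SVP. The other two levels in these notes, M06-2X/6-31G(d) and ωB97X-D/def2-TZVP, are single points on those structures. Open questions for me: how high is the saddle point over the separated molecules, and how far apart do these levels put that number? What about the reaction energy?

Convention, once: unless something else is named, an energy here is an electronic energy at B3LYP-D3(BJ)/def2-SVP in the gas phase and a barrier is counted from the separated molecules. The reference number for this step is a 9.8 kcal/mol barrier at B3LYP-D3(BJ)/def2-SVP in the gas phase, in electronic energy, above the separated molecules. The first single point comes to a 10.3 kcal/mol barrier at M06-2X/6-31G(d)//B3LYP-D3(BJ)/def2-SVP in the gas phase, in electronic energy, above the separated molecules. The second single point comes to a 15.5 kcal/mol barrier at ωB97X-D/def2-TZVP//B3LYP-D3(BJ)/def2-SVP in the gas phase, in electronic energy, above the separated molecules.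

Now the product side of the step, taken on its own. The reference value there is a -34.6 kcal/mol reaction energy at B3LYP-D3(BJ)/def2-SVP in the gas phase, in electronic energy, between the separate, relaxed molecules of the two sides. The first single point gives a -43.6 kcal/mol reaction energy at M06-2X/6-31G(d)//B3LYP-D3(BJ)/def2-SVP in the gas phase, in electronic energy, between the separate, relaxed molecules of the two sides. The second gives a -37.5 kcal/mol reaction energy at ωB97X-D/def2-TZVP//B3LYP-D3(BJ)/def2-SVP in the gas phase, in electronic energy, between the separate, relaxed molecules of the two sides.

Back to the barrier, so that I remember the gap level by level, in the same order as above. In electronic energy in the gas phase, the change from B3LYP-D3(BJ)/def2-SVP to M06-2X/6-31G(d)//B3LYP-D3(BJ)/def2-SVP moves the barrier, counted from the separated molecules, by 0.5 kcal/mol: the two values count as about the same. Then the second single point: in electronic energy in the gas phase, the change from B3LYP-D3(BJ)/def2-SVP to ωB97X-D/def2-TZVP//B3LYP-D3(BJ)/def2-SVP raises the barrier, counted from the separated molecules, by 5.7 kcal/mol.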